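The forecaster thought at once of a methyl group handed over inside one molecule. In `N/[C:6](=[NH+:3]/[CH3:1])[C@@H:9](O)[O-:5]` the methyl carbon C1 hangs on the positively charged nitrogen N3, and the negatively charged oxygen O5 stands on C9, the neighbour of C6. On the way to `[H]/[N:3]=[C:6](/N)[CH:9](O)[O:5][CH3:1]` the bond C1-N3 breaks and the bond C1-O5 forms. C1, N3, C6, C9 and O5 are the reacting atoms, and they make up a ring of five atoms at the transition state.

What would that ring cost? The forecaster reasoned that a migrating methyl carbon would want the arriving oxygen and the departing nitrogen on opposite sides, roughly in a line. It reasoned that a ring of this size could not allow such a line and would force a bent angle at the carbon. From this bend the forecaster expected the main part of the barrier.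

What would pull the other way? The forecaster argued that the alkoxide oxygen should be a very strong nucleophile without a medium around it. The nitrogen was expected to leave readily, and the two formal charges would cancel in a neutral product. The forecaster concluded that the step should release much energy. Weighing the bend against this pull, the forecaster guessed its barrier.

Where would the saddle point lie? The forecaster inferred that a step with such a pull should have a transition state like the reactant, an early one. It expected the leaving bond to be stretched only somewhat, and it expected the new bond to be still long.

How high is the climb? For the energies a convention is needed: unless something else is named, an energy here is an electronic energy at ωB97M-V/def2-TZVP on geometries from B3LYP-D3(BJ)/def2-SVP in the gas phase, and a barrier is counted from the minimum at the reactant end of the path. The optimised saddle point stands for a barrier of 68.1 kcal/mol in electronic energy above the minimum at the reactant end of the path at ωB97M-V/def2-TZVP//B3LYP-D3(BJ)/def2-SVP in the gas phase. On this height, the blind forecast of 32.0 kcal/mol for the barrier in electronic energy above the minimum at the reactant end of the path at ωB97M-V/def2-TZVP//B3LYP-D3(BJ)/def2-SVP in the gas phase lies 36.1 kcal/mol under the calculated value.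

How long is the new bond at the top? The calculation finds C1-O5 measuring 2.24 Å at the transition state, against C1-O5 measuring 1.41 Å at the product end of the path. The blind forecast of 2.05 Å for C1-O5 at the transition state is 0.19 Å shorter than the calculated value.

How long is the bond that is given up? It starts as C1-N3 measuring 1.46 Å at the reactant end of the path, and the saddle point has C1-N3 measuring 2.17 Å at the transition state. As for this distance, the forecast of 1.95 Å for C1-N3 is 0.22 Å shorter than the calculated value.

How far along is the transfer? Lengths alone leave that open, and bond orders are the next thing to ask for; by bond order is meant the Wiberg bond order in the IAO basis, by charge the IAO charge, at B3LYP-D3(BJ)/def2-SVP. In these terms C1-O5 has covered 33% of the way to its product bond order at the transition state, and C1-N3 has covered 59% of the way to its product bond order. Over both bonds, the two forming and breaking bonds have made 46% of their change in bond order on average. Concerning the place of the saddle point on the path: the blind forecast that the transition state would be early does not hold: this is a central transition state.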